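The bonds to be made and broken carry the atom labels of `c1n[cH:5][n:3][n:7][cH:4]1.C[Si](C)(C)C[C:2]#[CH:9]>>C[Si](C)(C)C[c:2]1[cH:4]cn[cH:5][cH:9]1.[N:7]#[N:3]`: C4-C2 and C5-C9 form, C4-N7 and N3-C5 break. The step drawn here, read from left to right, is a Diels-Alder reaction of a triazine or pyridazine with an alkyne in which dinitrogen leaves in the same kinetic step. From the saddle point the path followed at this level leads down to the aromatic ring and dinitrogen and passes the bicyclic adduct's geometry without stopping at a minimum. The triazine is a six-membered ring of three carbon and three nitrogen atoms, in which N7 and N3 are bonded to each other. C4 is bonded to N7 and C5 to N3, and each of these two carbons carries one hydrogen. The other side of the ring holds, from C4 to C5, an unlabelled carbon bearing one hydrogen and an unlabelled nitrogen. The alkyne has its triple bond between C2 and C9. C9 is the terminal carbon and carries one hydrogen; C2 carries a methylene group, which is bonded to the silicon of a trimethylsilyl group. The main product is a pyridine whose six-membered ring consists of C2, C4, the unlabelled carbon, the unlabelled nitrogen, C5 and C9, with its nitrogen opposite C2. The second product is dinitrogen, made up of N7 and N3. All barriers rest on electronic energies from B3LYP-D3(BJ)/def2-SVP; a barrier is counted from the separated molecules; the geometries are those optimised in the gas phase, and a solvent model enters by single-point energies on them. The barrier of this step is 19.5 kcal/mol in a conductor-like polarizable continuum model of acetonitrile, 20.5 kcal/mol in the SMD (solvation model based on density) continuum model of acetonitrile: the change of model shifts the barrier by +1.0 kcal/mol. In the class as counted, 208 steps, the barrier shifts by a median of +0.9 kcal/mol, in eight of ten steps by +0.4 kcal/mol to +1.4 kcal/mol; this step belongs to those counted and lies within that span. If a further step of this class is in question, the estimate of the barrier in the SMD model of acetonitrile is the value in the conductor-like model of acetonitrile plus 0.9 kcal/mol; the margin that goes with the estimate is 0.5 kcal/mol (so far does the span reach from its median); that margin is on the change of model alone; with 0.5 kcal/mol of margin on 0.9 kcal/mol, eight cases of ten share the sign of the shift, while its size runs from +0.4 kcal/mol to +1.4 kcal/mol. For the step at hand, 19.5 kcal/mol plus 0.9 kcal/mol gives 20.4 kcal/mol, while the SMD model of acetonitrile gives 20.5 kcal/mol; the two lie 0.1 kcal/mol apart, inside the margin; the barrier in the conductor-like model of acetonitrile, left as it is, lies 1.0 kcal/mol from the value computed in the SMD model of acetonitrile.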